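The ring of atoms in which the bonds change is assembled from two small molecules, drawn as `COC/[CH:8]=[S+:7]/[O-:5].CC(=O)[C:6]#[CH:3]>>COC[C@H:8]1[S:7][O:5][CH:3]=[C:6]1C(C)=O`. At the saddle point the reacting atoms form a ring of five: C8, S7 and O5 from one partner, C6 and C3 from the other.

What does each partner bring to that ring? The structure `COC/[CH:8]=[S+:7]/[O-:5]` brings a chain of three atoms. C8 carries one hydrogen and the methoxymethyl group and is double-bonded to S7. S7 bears a formal plus charge, and O5, bonded to S7 alone, bears a formal minus charge. The structure `[CH:3]#[C:6]C(C)=O` brings the two carbons of its triple bond. C6 carries the acetyl group, and C3 carries one hydrogen.

Which end of the chain meets which end of the triple bond? The product `COC[C@H:8]1[S:7][O:5][CH:3]=[C:6]1C(C)=O` settles that by its connections. C8 is bonded to C6, the carbon with the acetyl group. O5 is bonded to C3, the carbon with the hydrogen. The two ends of the chain are now tied to the two carbons, so a ring closes, with S7 between C8 and O5. C8-C6 and O5-C3 are the two new bonds, and both form in the same step.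

What becomes of the bonds that were already there? C8-S7 drops to a single bond. C6-C3 drops to a double bond, which now lies inside the ring, and C3 keeps its hydrogen. The product is drawn with no formal charges. C8 is drawn as a stereocentre, with its hydrogen and the methoxymethyl group attached as before. The acetyl and methoxymethyl groups are drawn unchanged from one side of the reaction to the other.

Each number in a solvent rests on single points at the gas-phase geometries, in electronic energy at B3LYP-D3(BJ)/def2-SVP, and is set against the gas phase; the barrier is counted from the complex of the two partners; up to 0.5 kcal/mol counts as about the same.

For this step the calculation finds a barrier of 13.0 kcal/mol in the gas phase.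

In acetonitrile the conductor-like model raises the barrier by 0.6 kcal/mol and SMD raises it by 0.2 kcal/mol: the second counts as about the same as in the gas phase.

In toluene the conductor-like model raises the barrier by 0.3 kcal/mol and SMD leaves it unchanged to the tenth of a kcal/mol: both count as about the same as in the gas phase.

In the conductor-like model the barrier comes out about the same in acetonitrile and in toluene: 0.3 kcal/mol apart.

Charges are IAO charges.

The labelled atoms are C8, S7 and O5 of the chain and C6 and C3 of the triple bond: at them C8-C6 and O5-C3 form, C8-S7 drops to a single bond and C6-C3 drops to a double bond.

Signs aside, the labelled atoms bear 0.47 e less charge at the transition state than at the reactant end of the path.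

Of every 100 steps computed alike whose labelled atoms bear over 0.10 e less charge, signs aside, at the transition state, acetonitrile in the conductor-like model lowers the barrier in 31, leaves it about the same in 36 and raises it in 33: this step is one of the 33 with the higher barrier; in SMD acetonitrile leaves this step's barrier about the same. The def2-SVP basis is too small for the bonds of oxidised sulfur. For steps of this kind the more reliable ωB97M-V/def2-TZVP puts the gas-phase barrier about 7 kcal/mol higher than B3LYP-D3(BJ)/def2-SVP does, which would make it about 20 kcal/mol for this step.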